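Question: for the ring closure `[CH2:7]=[CH:5][CH:3]=[CH2:9].CC(=O)/[CH:6]=[CH:8]/Cl>>CC(=O)[C@@H:6]1[CH2:7][CH:5]=[CH:3][CH2:9][C@H:8]1Cl`, what would somebody forecast from the structures alone, and what does the calculation then give, item by item?

The forecaster could see the two drawn reactants, the drawn product, the bonds that change, the level and the medium, and what was asked. It could see no energy, no distance and no bond order from the calculation. The naming comes next: partner A is `[CH2:7]=[CH:5][CH:3]=[CH2:9]`, which bears C3, C5, C7 and C9, and partner B is `CC(=O)/[CH:6]=[CH:8]/Cl`, which bears C6 and C8. As drawn, the four carbons of partner A carry two double bonds with a single bond between them. In partner B the acetyl group stands on C6 and the chlorine on C8. C7-C6 forms and C9-C8 forms, and the product as drawn is a ring of six carbons. C5-C3 rises to a double bond, while C7-C5, C3-C9 and C6-C8 each drop to a single bond. The path asked about is the endo one, with the carbonyl of the acetyl group s-cis to the C6-C8 double bond.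

On the barrier, the forecaster reasoned that the acetyl group pulls electron density out of the alkene of partner B and so eases the reaction. It thought that the chlorine adds a weaker pull of the same kind and would not cancel that help. The forecaster judged partner B to be activated but not strongly so, and it expected the small basis set to pull the number down somewhat.

On the two new bonds, the forecaster expected unequal lengths. It reasoned that conjugation with the carbonyl group concentrates the accepting orbital of partner B on C8, the carbon remote from the acetyl group. C9-C8 should therefore be the shorter contact at the saddle point, and C7-C6 was expected to be the longer one.

On the place of the saddle point, the forecaster argued that both contacts would still be long compared with a finished single bond. It expected a strongly exothermic ring closure behind a barrier of no great height, and it concluded that the transition state would come early.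

Now the geometry. In the optimised saddle point the reacting atoms form a ring of six, and the contact at the carbon that bears the acetyl group shows a C7-C6 distance of 2.44 Å at the transition state. For this contact, the forecast of 2.42 Å for C7-C6 came out 0.02 Å too short, which counts as a hit. At the carbon that bears the chlorine the structure has a C9-C8 distance of 2.10 Å. The forecast of 2.18 Å for C9-C8 came out 0.08 Å too long, which counts as a hit.

For the energy a convention is needed: energies are given in electronic energy at PBE0-D3(BJ)/def2-SVP//B3LYP-D3(BJ)/def2-SVP in the gas phase, unless something else is named, and a barrier is counted from the separated molecules. Several functionals were tried on the same structures: keeping the structures of the saddle point and of the minima on both sides as B3LYP-D3(BJ)/def2-SVP gave them, the barrier in electronic energy above the separated molecules in the gas phase is 10.9 kcal/mol at B3LYP-D3(BJ)/def2-SVP, 14.0 kcal/mol at M06-2X/6-311+G(d,p), 12.9 kcal/mol at M06-2X/6-31G(d), 17.3 kcal/mol at ωB97M-V/def2-TZVP and 9.1 kcal/mol at PBE0-D3(BJ)/def2-SVP. The climb to be judged is a barrier of 9.1 kcal/mol in electronic energy above the separated molecules at PBE0-D3(BJ)/def2-SVP//B3LYP-D3(BJ)/def2-SVP in the gas phase. Against this number, the blind forecast of 13.0 kcal/mol for the barrier in electronic energy above the separated molecules at PBE0-D3(BJ)/def2-SVP//B3LYP-D3(BJ)/def2-SVP in the gas phase came out 3.9 kcal/mol too high.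

What remains is how far along the path the saddle point stands. Here charges are IAO charges and bond orders are Wiberg bond orders in the IAO basis, at B3LYP-D3(BJ)/def2-SVP. Counted bond by bond, C7-C6 has covered 26% of the way to its product bond order at the transition state, and C9-C8 has covered 43% of the way to its product bond order. Over both, on average the two forming bonds stand at 35% of their change in bond order. As to the place of the saddle point, the blind forecast that the transition state would be early holds: this is an early transition state.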